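`c1ccc(O[C:2](=[CH2:3])[CH2:9][O:5][C:6]#[N:7])cc1>>c1ccc(O[C:2]([CH2:3][N:7]=[C:6]=[O:5])=[CH2:9])cc1`

`C[Si](C)(C)[C:2](=[CH2:3])[CH2:9][O:5][C:6]#[N:7]>>C[Si](C)(C)[C:2]([CH2:3][N:7]=[C:6]=[O:5])=[CH2:9]`

The pair shown is made of two reactions of a single class: from left to right as drawn, a [3,3]-sigmatropic rearrangement of an allylic cyanate or thiocyanate to an isocyanate or isothiocyanate each time.

Same in both reactions: six labelled atoms, C2, C3, C9, O5, C6 and N7, and the way they are joined on each side. On the left-hand side of the phenoxy member and of the trimethylsilyl member stands an allylic cyanate: methylene C3 is doubly bonded to C2, C2 singly bonded to methylene C9, C9 to O5, O5 to C6, and C6 triply bonded to N7. On the right-hand side stands an allylic isocyanate: methylene C9 is doubly bonded to C2, C2 singly bonded to methylene C3, C3 to N7, and N7 doubly bonded to C6, which is doubly bonded to O5. The new bond is N7-C3; O5-C9 is lost. C2-C3 drops to a single bond, C9-C2 rises to a double bond, C6-O5 rises to a double bond, and N7-C6 drops to a double bond. The one changed group sits on C2 on both sides, directly on an atom whose bonds change. In the phenoxy member C2 carries a phenyl ring through an oxygen atom; in the trimethylsilyl member C2 carries a silicon atom with three methyl groups.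

The structures of reactants and products were optimised once, in the gas phase, and both media use them; either member's reaction energy is a difference between the reactant and the product, each at its lowest located minimum: right-hand side less left-hand side; reaction energies are ranked with their signs, the more negative being the lower, and not ranked at 1.0 kcal/mol or less apart; the four reaction energies are electronic energies, computed at B3LYP-D3(BJ)/def2-SVP.

In the gas phase, -31.6 kcal/mol is computed as the reaction energy of the phenoxy member, -30.0 kcal/mol as that of the trimethylsilyl member: a difference of 1.6 kcal/mol, and the phenoxy member lies lower.

The phenoxy member has a reaction energy of -28.6 kcal/mol in a conductor-like polarizable continuum model of acetonitrile, the trimethylsilyl member one of -26.4 kcal/mol, so that the phenoxy member lies 2.2 kcal/mol lower.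

Subtracting the phenoxy member's reaction energy from the trimethylsilyl member's gives the energy of a formal exchange: the trimethylsilyl member's reaction forwards, the phenoxy member's backwards.

The step from the gas phase to the conductor-like model of acetonitrile changes the reaction energy of the phenoxy member by +3.0 kcal/mol and that of the trimethylsilyl member by +3.6 kcal/mol; the difference was +1.6 kcal/mol and becomes +2.2 kcal/mol: a change of 0.6 kcal/mol.

For 205 pairs from 147 reactions of the class, a reaction energy shifts by 2.8 kcal/mol in the median, a difference by 0.5 kcal/mol (sizes only); eight in ten differences change by 1.0 kcal/mol at most; of 151 pairs with a lower member in the gas phase, that member is still the lower in the conductor-like model of acetonitrile in 136, the other one in none, and the call is too close in 15; this pair was itself counted.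

On a further pair from this class, take the difference in the conductor-like model of acetonitrile to be its value in the gas phase: within 1.0 kcal/mol of that value eight times out of ten; of the 151 ranked pairs the ranking survives in 136; the 0.5 kcal/mol of a difference compares with 2.8 kcal/mol for a reaction energy on its own: at least double; the accuracy of the continuum model is not what these counts test.

For this pair the rule is off by 0.6 kcal/mol, a miss within the 1.0 kcal/mol that covers eight pairs in ten; in the gas phase as in the conductor-like model of acetonitrile, the lower reaction energy belongs to the phenoxy member.

How often such an estimate holds was counted on some computed cases of the class; for further cases it may hold less often.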